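`C=[C:4]1C[C@@H:2]1[CH2:9][C:1](N)=O`

Let us draw the ring of four atoms in which everything changes: C1, C9, C2 and C4. The reactant is `C=[C:4]1C[C@@H:2]1[CH2:9][C:1](N)=O`, a three-membered carbon ring that carries a methylene group outside the ring on C4. C2 is a ring carbon bonded to C4, and it bears the side chain: the methylene carbon C9, then the amide carbon C1 with its oxygen and its amino group. The third ring carbon sits between C4 and C2 and keeps both of its bonds.

The product is `C=[C:4](C[CH:2]=[CH2:9])[C:1](N)=O`, an open chain. We set the two drawings side by side and read off the differences. C1-C9 breaks, so the amide group leaves its methylene carbon. C4-C2 breaks, which opens the small ring. C1-C4 forms, so the amide carbon is attached to the carbon that bears the outside methylene group. C2-C9 rises to a double bond and becomes the terminal vinyl group of the product. In short, the amide carbon changes its place from C9 to C4, and the four atoms close a ring at the saddle point.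

What do we want to know about that saddle point? How long are the two breaking bonds, and how long is the new one? Is the amide carbon held by both of its neighbours there? And which of its two bonds has changed by the greater share?

We take the distances to begin with. The calculation gives 1.75 Å for C1-C9 and 1.92 Å for C4-C2 and 1.99 Å for C1-C4 at the transition state. The amide carbon thus has two partial contacts in this one picture, and the bond orders tell us what each is worth. A word on terms: by bond order is meant the Wiberg bond order in the IAO basis, by charge the IAO charge, at B3LYP-D3(BJ)/def2-SVP on the data set's geometries. For the amide carbon's old attachment the calculation gives a C1-C9 bond order of 0.69 at the transition state, and for its new one a C1-C4 bond order of 0.45. On the shares of change for these two bonds: at the transition state, C1-C4 is further along than C1-C9. For the ring bond we find that C4-C2 has made 49% of its change in bond order at the transition state. The bond that turns into the vinyl group shows a C2-C9 bond order of 1.17. Over the whole set, the three forming and breaking bonds have made 42% of their change in bond order on average, and the transition state is central.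

Does the migrating carbon carry charge at this geometry, and what about the carbon it leaves? The calculation gives C1 with a charge of 0.41 e at the transition state and C9 with a charge of -0.31 e.

Now we can ask how high this four-membered arrangement lies. Our convention for the energies: barriers are counted from the reactant as the data set optimised it on its own; unless something else is named they are given in electronic energy, in the gas phase, at B3LYP-D3/TZVP. The RGD1 data set gives the energies, at B3LYP-D3/TZVP; ours, on the set's geometries, are the bond orders and charges, at B3LYP-D3(BJ)/def2-SVP; the set assigned the saddle point to this reaction with a trained classifier, and it reports no path followed from it at a DFT level. The data set lists this step in the opposite direction: the side told here as the reactant is the one that it lists as the product, and the barrier told here is counted from the data set's own energies of the saddle point and of that side. The calculation gives a barrier in electronic energy at B3LYP-D3/TZVP in the gas phase (above the reactant as the data set optimised it on its own) that comes to 76.0 kcal/mol. How do the closed ring and the open chain compare? Between the two sides the calculation gives a reaction energy in electronic energy at B3LYP-D3/TZVP in the gas phase (between the molecules of the two sides, each as the data set optimised it on its own) that comes to -16.1 kcal/mol. For the way back, the calculation gives a reverse barrier in electronic energy at B3LYP-D3/TZVP in the gas phase (above the product as the data set optimised it on its own) that comes to 92.1 kcal/mol.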